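How high is the barrier to closing this ring, and how far has the new bond come at the top of it?

Here is the step as drawn: `CC(C)[N+:1](=[CH2:4])[C-:3](C#N)[C:2](C(C)C)=[O:8]>>CC(C)[N:1]1[CH2:4][O:8][C:2](C(C)C)=[C:3]1C#N`

The step drawn here, read from left to right, is a ring closure of an acyl azomethine ylide to a 4-oxazoline.

Start on the left. N1 carries an isopropyl group and a double bond to the methylene carbon C4. N1 is also bonded to C3, which bears the formal negative charge and the cyano group. C3 is bonded to the carbonyl carbon C2, which carries a second isopropyl group and O8. The product is drawn with a five-membered ring holding one nitrogen, one oxygen and three carbons.

What has to change? One bond forms, C4-O8. C2-O8 drops to a single bond, N1-C4 drops to a single bond, and C3-C2 rises to a double bond. So how long is the new bond at the saddle point, and where do the other three bonds stand there?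

By bond order is meant the Wiberg bond order in the IAO basis, by charge the IAO charge, at B3LYP-D3(BJ)/def2-SVP. The calculation places C4-O8 at 2.03 Å at the transition state and C4-O8 at 1.46 Å at the product end of the path. C4-O8 has covered 34% of the way to its product bond order at the transition state. The other bonds appear with a bond order of 1.34 for C3-C2, a bond order of 1.45 for N1-C4 and a bond order of 1.46 for C2-O8. The saddle point is early, and the path has a single stage.

What about the two atoms that meet? For the methylene end, compare C4 with a charge of -0.19 e at the reactant end of the path with C4 with a charge of -0.02 e at the transition state. For the oxygen end, compare O8 with a charge of -0.47 e at the reactant end of the path with O8 with a charge of -0.44 e at the transition state.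

Now you can ask about the climb itself. Energies are given in electronic energy at ωB97X-D/def2-SVP//B3LYP-D3(BJ)/def2-SVP in the gas phase and a barrier is counted from the minimum at the reactant end of the path, unless something else is named. The calculation gives a barrier of 4.4 kcal/mol at ωB97X-D/def2-SVP//B3LYP-D3(BJ)/def2-SVP in the gas phase, in electronic energy, above the minimum at the reactant end of the path. And where does the step end? The ring closure ends with a reaction energy of -11.3 kcal/mol at ωB97X-D/def2-SVP//B3LYP-D3(BJ)/def2-SVP in the gas phase, in electronic energy, between the minima at the two ends of the path.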